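As drawn, the case under discussion is `c1cc2c(cccc2S(N(C)[CH:7]2CCN(C)CC2)(=O)=O)cc1.c1cc2c(cc1)C([N:9]([O:1])C2=O)=O>>[C:7]1(N(C)S(c2cccc3ccccc23)(=O)=O)CCN(CC1)C.C1([N:9](C(c2ccccc21)=O)[OH:1])=O`. In the substrate, C7 is a ring carbon that carries H7 and a sulfonamide nitrogen, and methylene groups flank it on both sides within the ring. That sulfonamide nitrogen also bears a methyl group and a sulfonyl group, which in turn holds a naphthalene ring. The ring containing the reacting carbon is six-membered, and its own nitrogen carries a methyl group. In the phthalimide oxyl, O1 is drawn as a radical oxygen on N9, and N9 stands between two carbonyl groups. As drawn, the step is a hydrogen atom transfer to the phthalimide N-oxyl radical. H7-O1 forms and C7-H7 breaks, and the carbon radical in the product is C7.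

The structures leave three matters open. How long are the two bonds to H7 at the transition state? Does N9-O1, drawn as a single bond on both sides, keep its length? And what does the step cost in energy?

For scale, the reactant has C7-H7 measuring 1.09 Å in the path's first minimum. The computed saddle point shows an H7-O1 length of 1.30 Å and C7-H7 at 1.27 Å. The product side has H7-O1 of length 0.98 Å at the path's product end. For the neighbouring bond, the reactant has an N9-O1 length of 1.25 Å at the start of the path, and the saddle point has an N9-O1 separation of 1.32 Å at the saddle point. The product side of the same bond has N9-O1 measuring 1.36 Å in the path's last minimum.

The energies can now be taken up, and here numbers mean gas-phase electronic energy, counted from the partners' complex. A neural network potential named OrbMol v2 supplied energies and geometries. The potential mimics ωB97M-V/def2-TZVPD. Every electronic energy includes a correction from a small network taught on similar steps at the potential's target DFT level. How high is the saddle point? In the calculation, this step carries a barrier of 19.5 kcal/mol. And where does the step finish? The computed balance of the step is a 5.3 kcal/mol reaction energy, between the two end minima, where the products lie together as one complex. The barrier starts from a single arrangement and conformer of the partners, and a lower one is not ruled out. Electronic energies hold no zero-point energy, and a hydrogen moves in this step. A hydrogen bond that is not drawn joins the former H7 to a nitrogen (one bond from C7) at the end.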